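How high is the barrier of the step `CS/[CH:6]=[CH:4]/[CH:9]=[CH2:3].COC(=O)C[CH:8]=[O:1]>>COC(=O)C[C@@H:8]1[CH2:3][CH:9]=[CH:4][C@@H:6](SC)[O:1]1`, and how does that height depend on the zero of the count, the level of theory and the medium?

In `CS/[CH:6]=[CH:4]/[CH:9]=[CH2:3]` the methylthio group sits on the terminal carbon C6, C4 and C9 lie next along the chain, and C3 is a bare methylene end. In `COC(=O)C[CH:8]=[O:1]` the carbonyl carbon C8 carries a methylene group joined to the methyl ester group, and O1 is the carbonyl oxygen. Two bonds form, C3-C8 and C6-O1. C8-O1 drops to a single bond, C3-C9 drops to a single bond, C4-C6 drops to a single bond and C9-C4 rises to a double bond. The product `COC(=O)C[C@@H]1CC=C[C@@H](SC)O1` has a six-membered ring with one oxygen atom. As drawn, from left to right, this step is a hetero-Diels-Alder reaction of a diene with a heterodienophile.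

What could be said from the structures alone? The forecaster reasoned that a carbonyl group was a poor dienophile and that its growing carbon-oxygen bond would be weak in the transition region. Such an addition should therefore be harder than an all-carbon case. The sulfur donor and the electron-poor aldehyde should lower that barrier somewhat. For the overall energy, the forecaster argued that two pi bonds were traded for a carbon-carbon bond, a carbon-oxygen bond and a new ring. It expected extra stabilisation from sulfur and the ring oxygen sitting on C6. It reasoned that losing a strong carbonyl pi bond would still make the reaction less exothermic than a carbocyclic cycloaddition.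

Now the height itself. Unless something else is named, barriers are counted from the separated molecules and given in electronic energy, in the gas phase, at ωB97M-V/def2-TZVP//B3LYP-D3(BJ)/def2-SVP. The calculation gives a barrier of 17.2 kcal/mol at ωB97M-V/def2-TZVP//B3LYP-D3(BJ)/def2-SVP in the gas phase, in electronic energy, above the separated molecules. The blind forecast of 24.0 kcal/mol for the barrier in electronic energy above the separated molecules at ωB97M-V/def2-TZVP//B3LYP-D3(BJ)/def2-SVP in the gas phase was 6.8 kcal/mol too high.

From the other starting point the saddle point shows a barrier of 22.4 kcal/mol at ωB97M-V/def2-TZVP//B3LYP-D3(BJ)/def2-SVP in the gas phase, in electronic energy, above the complex of the two partners. Counted from the complex of the two partners the barrier in electronic energy at B3LYP-D3(BJ)/def2-SVP in the gas phase is 8.9 kcal/mol higher than counted from the separated molecules. The depth of the complex is no sharp number here: in a double-zeta basis close partners borrow each other's basis functions, and that lowers both the complex and the transition state by a few kcal/mol against the separated molecules.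

The next question is the level of theory. Side by side, keeping the structures of the saddle point and of the minima on both sides as B3LYP-D3(BJ)/def2-SVP gave them, the barrier in electronic energy above the separated molecules in the gas phase is 10.3 kcal/mol at B3LYP-D3(BJ)/def2-SVP, 18.0 kcal/mol at M06-2X/def2-TZVP, 13.0 kcal/mol at PBE0-D3(BJ)/def2-TZVP, 16.9 kcal/mol at ωB97X-D/6-311+G(d,p) and 17.2 kcal/mol at ωB97M-V/def2-TZVP. Set against the level of the geometry, from B3LYP-D3(BJ)/def2-SVP to M06-2X/def2-TZVP//B3LYP-D3(BJ)/def2-SVP the barrier, counted from the separated molecules, rises by 7.7 kcal/mol; both barriers are in electronic energy in the gas phase. In the same comparison, from B3LYP-D3(BJ)/def2-SVP to PBE0-D3(BJ)/def2-TZVP//B3LYP-D3(BJ)/def2-SVP the barrier, counted from the separated molecules, rises by 2.7 kcal/mol; both barriers are in electronic energy in the gas phase. Likewise, from B3LYP-D3(BJ)/def2-SVP to ωB97X-D/6-311+G(d,p)//B3LYP-D3(BJ)/def2-SVP the barrier, counted from the separated molecules, rises by 6.6 kcal/mol; both barriers are in electronic energy in the gas phase.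

Solvent enters last, and going from the gas phase to a conductor-like polarizable continuum model of acetonitrile at B3LYP-D3(BJ)/def2-SVP, in electronic energy, raises the barrier, counted from the separated molecules, by 2.6 kcal/mol, while going from the gas phase to the SMD (solvation model based on density) continuum model of acetonitrile at B3LYP-D3(BJ)/def2-SVP, in electronic energy, raises the barrier, counted from the separated molecules, by 2.7 kcal/mol. Next, going from the gas phase to a conductor-like polarizable continuum model of toluene at B3LYP-D3(BJ)/def2-SVP, in electronic energy, raises the barrier, counted from the separated molecules, by 1.5 kcal/mol, and going from the gas phase to the SMD (solvation model based on density) continuum model of toluene at B3LYP-D3(BJ)/def2-SVP, in electronic energy, raises the barrier, counted from the separated molecules, by 1.7 kcal/mol.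

The step has a -14.2 kcal/mol reaction energy at B3LYP-D3(BJ)/def2-SVP in the gas phase, in electronic energy, between the minima at the two ends of the path. The path has a -18.9 kcal/mol reaction energy at ωB97M-V/def2-TZVP//B3LYP-D3(BJ)/def2-SVP in the gas phase, in electronic energy, between the minima at the two ends of the path. The calculation adds a -32.4 kcal/mol reaction energy at ωB97M-V/def2-TZVP//B3LYP-D3(BJ)/def2-SVP in the gas phase, in electronic energy, between the separate, relaxed molecules of the two sides. The blind forecast of -18.0 kcal/mol for the reaction energy in electronic energy between the separate, relaxed molecules of the two sides at ωB97M-V/def2-TZVP//B3LYP-D3(BJ)/def2-SVP in the gas phase was 14.4 kcal/mol too high.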